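In `C/[N:3]=[CH:4]/[CH:2]=[CH:9]\[O:5][C:6](=O)c1ccc(C#N)cc1>>C[N:3](/[CH:4]=[CH:2]\[CH:9]=[O:5])[C:6](=O)c1ccc(C#N)cc1`, the bond to be made is N3-C6 and the bond to be broken is O5-C6. As drawn, from left to right, this step is a 1,5-shift of an acyl group from oxygen to nitrogen.

What is the reactant? It is an open chain of five heavy atoms, N3, C4, C2, C9 and O5, with an acyl group on its oxygen end. N3 carries a methyl group and a double bond to C4, which makes this end an imine. C4 bears one hydrogen and is joined by a single bond to C2. C2 and C9 share a carbon-carbon double bond, each with one hydrogen, and C9 is bonded to O5 by a single bond. As drawn, C4 and O5 stand cis across that carbon-carbon double bond, and the methyl group and C2 stand trans across the double bond between N3 and C4. O5 is the ester oxygen of an enol ester.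

What does the acyl group carry? C6 bears a carbonyl oxygen and a benzene ring with a cyano group para to C6. Both stay on C6 on each side of the arrow.

What changes along the chain? N3-C4 drops to a single bond and C4-C2 rises to a double bond. C2-C9 drops to a single bond and C9-O5 rises to a double bond. No ring forms or opens in the step.

What is new in the product? The new N3-C6 bond makes N3 an amide nitrogen, bearing the methyl group, C4 and C6. O5 is now the carbonyl oxygen of an aldehyde at C9. Across the new double bond between C4 and C2, N3 and C9 stand cis as drawn.

Barriers from the reactant at its lowest located minimum, in electronic energy, in the gas phase, on geometries optimised at B3LYP-D3(BJ)/def2-SVP. Between M06-2X/def2-TZVP and ωB97M-V/def2-TZVP this step's barrier moves by -1.2 kcal/mol: from 14.1 kcal/mol to 12.9 kcal/mol. The 96 steps of its class computed alike show -0.8 kcal/mol in the median for that change, eight of ten between -1.8 kcal/mol and -0.5 kcal/mol: this step lies inside that span. For a next step of this class computed alike: add the class's median to the barrier at M06-2X/def2-TZVP and allow for 1.0 kcal/mol: in eight of ten or more of these steps the sum lay that near the barrier at ωB97M-V/def2-TZVP. On this step itself 14.1 kcal/mol with the median added gives 13.3 kcal/mol, 0.4 kcal/mol from the 12.9 kcal/mol at ωB97M-V/def2-TZVP: within that allowance; taken as it is, the barrier at M06-2X/def2-TZVP misses that at ωB97M-V/def2-TZVP by 1.2 kcal/mol; this step is itself among the 96 steps counted.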